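`Fc1cc(F)cc([C@@H:2]([O:7][CH:6]=[CH2:4])[CH:3]=[CH2:9])c1`

A: Start with the bonds. C4-C9 forms, joining the two terminal methylene carbons, and O7-C2 breaks at the carbon that bears the difluorophenyl ring.

B: And the bonds in between?

A: C6-O7 rises to a double bond, which gives the aldehyde, and C2-C3 rises to a double bond next to the aryl ring. C4-C6 drops to a single bond, and C3-C9 drops to a single bond. The reactant is `Fc1cc(F)cc([C@@H:2]([O:7][CH:6]=[CH2:4])[CH:3]=[CH2:9])c1` and the product is `Fc1cc(F)cc(/[CH:2]=[CH:3]\[CH2:9][CH2:4][CH:6]=[O:7])c1`.

B: So the allyl part and the vinyl ether part of one molecule meet end to end. What shape does the saddle point take?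

A: The reacting atoms C2, C3, C9, C4, C6 and O7 form a ring of six atoms at the saddle point, and the shape is a chair.

B: Where do the geometries come from?

A: The saddle point and the minima on both sides were optimised at B3LYP-D3(BJ)/def2-SVP in the gas phase. Every other level is a single point on those structures.

B: Then two things are open. How high is the barrier at the geometry's own level? What do the other two levels give for the same saddle point? Before any energy, state the convention.

A: Here it is: barriers are counted from the reactant at its lowest located minimum; unless something else is named they are given in electronic energy, in the gas phase, at B3LYP-D3(BJ)/def2-SVP.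

B: Good. Now the barriers, level by level.

A: For this step, with the saddle point and the minima on both sides kept as optimised at B3LYP-D3(BJ)/def2-SVP, the barrier in electronic energy above the reactant at its lowest located minimum in the gas phase comes to 25.6 kcal/mol at B3LYP-D3(BJ)/def2-SVP, 32.2 kcal/mol at M06-2X/6-311+G(d,p) and 32.3 kcal/mol at ωB97M-V/def2-TZVP.

B: The reaction energies, please, in the same order.

A: At the geometry's own level the rearrangement has a reaction energy of -19.6 kcal/mol in electronic energy between the separate, relaxed molecules of the two sides at B3LYP-D3(BJ)/def2-SVP in the gas phase. The next level yields a reaction energy of -17.4 kcal/mol in electronic energy between the separate, relaxed molecules of the two sides at M06-2X/6-311+G(d,p)//B3LYP-D3(BJ)/def2-SVP in the gas phase. The remaining one comes out with a reaction energy of -17.9 kcal/mol in electronic energy between the separate, relaxed molecules of the two sides at ωB97M-V/def2-TZVP//B3LYP-D3(BJ)/def2-SVP in the gas phase.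

B: Back to the barrier. How far does each single-point level stand from the level of the geometry?

A: For the one, going from B3LYP-D3(BJ)/def2-SVP to M06-2X/6-311+G(d,p)//B3LYP-D3(BJ)/def2-SVP, in electronic energy in the gas phase, raises the barrier, counted from the reactant at its lowest located minimum, by 6.6 kcal/mol.

B: And for the other?

A: There, going from B3LYP-D3(BJ)/def2-SVP to ωB97M-V/def2-TZVP//B3LYP-D3(BJ)/def2-SVP, in electronic energy in the gas phase, raises the barrier, counted from the reactant at its lowest located minimum, by 6.8 kcal/mol.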